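Begin with the ring in which the bonds change, the five reacting atoms at the saddle point of this step: `C[C:3]#[N+:7][CH2-:6].COc1ccccc1[C:9]#[C:4]C>>COc1ccccc1[C:9]1=[C:4](C)[C:3](C)=[N:7][CH2:6]1`. As drawn, from left to right, this step is a 1,3-dipolar cycloaddition of a nitrile ylide to an alkyne. What does each molecule bring to that ring? The nitrile ylide, `C[C:3]#[N+:7][CH2-:6]`, brings three atoms in a row. C3 carries a methyl group and is drawn with a triple bond to N7, which bears a formal positive charge. N7 is joined by a single bond to C6, a methylene end with a formal negative charge. The alkyne, `COc1ccccc1[C:9]#[C:4]C`, brings two atoms, C4 and C9, joined by a triple bond. And what sits on those two? C4 carries a methyl group, and C9 carries a phenyl ring with a methoxy group on the ring carbon next to the point of attachment. Now you can read across the arrow. What is new in the product, `COc1ccccc1[C:9]1=[C:4](C)[C:3](C)=[N:7][CH2:6]1`? Two bonds form, C3-C4 and C6-C9, and they close a ring that holds N7. C3-N7 and C4-C9 are double bonds in that ring, and each of them is drawn triple in its reactant. N7 and C6 have lost their formal charges. C6 is now a methylene group between N7 and C9. B3LYP-D3(BJ)/def2-SVP for energies, geometries and harmonic frequencies alike, ideal gases at 298.15 K and 1 atm each; in this class two molecules meet at the saddle point, and barriers count from the separated molecules. A Gibbs free energy of activation adds to the electronic barrier the changes in zero-point energy, thermal enthalpy and, times minus the temperature, entropy. In electronic energy the barrier is 6.2 kcal/mol, in free energy 19.7 kcal/mol: this step's correction comes to +13.5 kcal/mol. By itself the entropy term is +13.1 kcal/mol: two molecules that moved freely are one unit at the saddle point, and that motion is now vibration. 167 steps of the class are counted: their median correction is +12.6 kcal/mol, and four of five run from +11.6 kcal/mol to +13.7 kcal/mol; this step's correction lies inside that range. To estimate a further step of this class, add 12.6 kcal/mol to its electronic barrier and expect to be within 1.1 kcal/mol, as for at least four in five counted steps. Here: 6.2 kcal/mol plus 12.6 kcal/mol makes 18.8 kcal/mol, against 19.7 kcal/mol computed: 0.9 kcal/mol apart, inside the margin.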